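`CC(C)O/[CH:9]=[CH:4]\[CH2:8][O:7][C:6]#[N:2]>>CC(C)O[C@@H:9]([CH:4]=[CH2:8])[N:2]=[C:6]=[O:7]`

`CC(C)/[CH:9]=[CH:4]\[CH2:8][O:7][C:6]#[N:2]>>CC(C)[C@@H:9]([CH:4]=[CH2:8])[N:2]=[C:6]=[O:7]`

Read from left to right, both reactions drawn here are of one class: each is a [3,3]-sigmatropic rearrangement of an allylic cyanate or thiocyanate to an isocyanate or isothiocyanate.

The single change between the two structures is the group on C9, an atom that gains a bond in the reaction: the isopropoxy member carries an isopropoxy group there, attached through its oxygen, and the isopropyl member carries an isopropyl group, attached through its central carbon. The rest of the two reactants is identical. In each, C9 and C4 are the two carbons of a double bond; C4 is attached to the methylene carbon C8, and C8 bears O7 of the cyanate group, whose carbon C6 is triply bonded to N2. In both members one bond forms, N2-C9, and one breaks, O7-C8. In the same step, C4-C9 drops to a single bond, C8-C4 rises to a double bond, N2-C6 drops to a double bond and C6-O7 rises to a double bond. The reacting atoms form a ring of six atoms at the transition state. Each product is an isocyanate in which C9 holds a hydrogen, the varied group, N2 and C4, and C4 and C8 make up a terminal vinyl group. C9 is a stereocentre as drawn.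

No structure is optimised anew for either level: the geometries are those of B3LYP-D3(BJ)/def2-SVP; the zero of both barriers is the reactant at its lowest located minimum; every barrier below is an electronic energy in the gas phase; two barriers that lie 1.0 kcal/mol or less apart count as too close to call. At B3LYP-D3(BJ)/def2-SVP the barrier is 9.3 kcal/mol for the isopropoxy member and 15.1 kcal/mol for the isopropyl member: the isopropoxy member has the lower one, by 5.8 kcal/mol. At B3LYP-D3(BJ)/def2-TZVP the calculation gives 6.8 kcal/mol for the isopropoxy member and 12.9 kcal/mol for the isopropyl member; the isopropoxy member's is the lower by 6.1 kcal/mol. Set against B3LYP-D3(BJ)/def2-SVP, B3LYP-D3(BJ)/def2-TZVP moves the isopropoxy member's barrier by -2.5 kcal/mol and the isopropyl member's by -2.2 kcal/mol; the gap between the two, counted as the isopropyl member's barrier less the isopropoxy member's, changes from +5.8 kcal/mol to +6.1 kcal/mol, by 0.3 kcal/mol. Over 206 counted pairs, made of 148 reactions of this class, by size, the median move is 2.0 kcal/mol for a barrier and 0.4 kcal/mol for a gap, and eight gaps of ten move by 0.7 kcal/mol or less; counted over the 141 pairs whose gap is called at B3LYP-D3(BJ)/def2-SVP: the same order at B3LYP-D3(BJ)/def2-TZVP in 134, the other order in none, too close to call in 7; this pair is one of those counted. For a further pair of this class, carry the gap over from B3LYP-D3(BJ)/def2-SVP to B3LYP-D3(BJ)/def2-TZVP unchanged and allow 0.7 kcal/mol, which covers eight cases of ten; a single barrier is another matter: its median move, 2.0 kcal/mol, is at least twice the gap's, 0.4 kcal/mol; these numbers are on the change of level alone, not on how true either level is. The gap of this pair moves by 0.3 kcal/mol, which lies within the 0.7 kcal/mol of eight in ten; and the order stands: the lower barrier is the isopropoxy member's at B3LYP-D3(BJ)/def2-SVP and at B3LYP-D3(BJ)/def2-TZVP.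

How often such an estimate holds was counted on some computed cases of the class; for further cases it may hold less often.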